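The bonds at stake in `C=[C:6]1[C:7](=O)[NH:5][CH:2]1C>>[H]/[N:5]=[CH:2]\C.C=[C:6]=[C:7]=O` are C2-C6 and N5-C7, which break, and C7-C6 and C2-N5, which rise to double bonds. Its class: steps of two public data sets, computed anew, in which bonds between the same elements form, break and change their order in the same pattern.

The reactant, `C=[C:6]1[C:7](=O)[NH:5][CH:2]1C`, is a beta-lactam, a four-membered ring of three carbons and one nitrogen, with no formal charge on any atom. N5 is the amide nitrogen of this ring: it carries one hydrogen and is bonded to the carbonyl carbon C7 and to C2. C2 bears one hydrogen and a methyl group, and the drawing specifies no configuration there. C7 holds the carbonyl oxygen through a double bond that lies outside the ring. C6 carries no hydrogen; it stands between C7 and C2 and holds a methylene group through a carbon-carbon double bond, also outside the ring. Every bond within the ring is drawn single. The two bonds that break are ring bonds on opposite sides of the ring, and C2-C6 and N5-C7 share no atom. The other two ring bonds, C7-C6 and C2-N5, are the ones that gain double-bond character. At the saddle point, C2, N5, C7 and C6 are the reacting atoms, and they form a ring of four atoms.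

One ring thus gives two open-chain molecules. The imine `[H]/[N:5]=[CH:2]\C` has a new double bond between C2 and N5, with N5 now bearing its hydrogen and C2 its hydrogen and methyl group. The ketene `C=[C:6]=[C:7]=O` has a new double bond between C6 and C7, so that C6 now bears double bonds on both sides, to the methylene carbon and to C7.

Gas phase, electronic energies, barriers from the minimum at the reactant end of the path; the geometries come from B3LYP-D3(BJ)/def2-SVP. Between B3LYP/def2-SVP and B3LYP-D3(BJ)/def2-SVP this step's barrier moves by +0.3 kcal/mol: from 70.9 kcal/mol to 71.2 kcal/mol. That move has a median of -0.5 kcal/mol in its class (85 steps computed alike) and runs from -0.8 kcal/mol to +0.1 kcal/mol in eight of ten: this step lies over the upper end of that span. A small median move, -0.5 kcal/mol: what counts on a next step of this class computed alike is the allowance, 0.6 kcal/mol around the barrier at B3LYP/def2-SVP with the median added: it held in eight of ten or more of these steps. This step's own sum, 70.4 kcal/mol, misses its barrier at B3LYP-D3(BJ)/def2-SVP by 0.8 kcal/mol: more than the allowance; taken as it is, the barrier at B3LYP/def2-SVP misses that at B3LYP-D3(BJ)/def2-SVP by 0.3 kcal/mol; this step is one of the 85 steps counted.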